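The methoxy member: `CO[C:9]1=[CH:6][CH:8]=[CH:4][S:5][C:7]1(C)C>>CO[C:9](/[CH:6]=[CH:8]\[CH:4]=[S:5])=[C:7](C)C`

The hydrogen member: `C[C:7]1(C)[CH:9]=[CH:6][CH:8]=[CH:4][S:5]1>>C[C:7](C)=[CH:9]/[CH:6]=[CH:8]\[CH:4]=[S:5]`

Taken from left to right as drawn, the one reaction is a six-electron ring opening of a 2H-thiopyran, in which the bond from sulfur to the saturated ring carbon breaks, to an open-chain thiocarbonyl compound with a cis middle double bond and so is the other.

Swap one group and one reaction becomes the other: the methoxy member carries a methoxy group on C9, and the hydrogen member carries a plain hydrogen there. In both members, the left-hand side is a six-membered ring of one sulfur and five carbons, with two methyl groups on the saturated ring carbon C7. The right-hand side is an open chain with S5 at one end and C7 at the other. The ring bond S5-C7 breaks. S5-C4, C7-C9 and C6-C8 each rise to a double bond, and C9-C6 and C8-C4 each drop to a single bond. The changed group stands on C9 on both sides of each reaction, and in the methoxy member its oxygen is the atom attached to C9. That puts the group directly on an atom whose bonds change. C9 is also bonded to C7, one end of the broken bond. On the left, C7 is the one atom between C9 and S5; on the right, C6, C8 and C4 lie between them.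

One definition serves both members: right-hand side less left-hand side, taken between the reactant and the product, each at its lowest located minimum; which member has the lower, that is the more negative, reaction energy is said only for differences above 1.0 kcal/mol; only the level changes; the reaction energies stay electronic and in the gas phase; the structures of reactants and products were optimised once, at B3LYP-D3(BJ)/def2-SVP, and both levels use them.

Taken at B3LYP-D3(BJ)/def2-SVP, the reaction energy is 17.6 kcal/mol in the methoxy member's case and 10.9 kcal/mol in the hydrogen member's: the hydrogen member is lower in reaction energy by 6.7 kcal/mol.

At B3LYP-D3(BJ)/def2-TZVP, 16.8 kcal/mol is computed as the reaction energy of the methoxy member, 10.0 kcal/mol as that of the hydrogen member: a difference of 6.8 kcal/mol, and the hydrogen member lies lower.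

The difference, the hydrogen member's reaction energy less the methoxy member's, is itself a reaction energy: that of a formal exchange, the hydrogen member's reaction run forwards and the methoxy member's run backwards.

The step from B3LYP-D3(BJ)/def2-SVP to B3LYP-D3(BJ)/def2-TZVP changes the reaction energy of the methoxy member by -0.8 kcal/mol and that of the hydrogen member by -0.9 kcal/mol; the difference between the two changes by 0.1 kcal/mol, from -6.7 kcal/mol to -6.8 kcal/mol.

For this class the count runs over 263 pairs, which draw on 242 reactions: one reaction energy shifts by 0.6 kcal/mol and a pair's difference by 0.4 kcal/mol (median sizes); in eight pairs out of ten the difference changes by 0.7 kcal/mol at most; of 222 pairs with a lower member at B3LYP-D3(BJ)/def2-SVP, that member is still the lower at B3LYP-D3(BJ)/def2-TZVP in 216, the other one in none, and the call is too close in 6; this pair is part of that count.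

Looking ahead to the next pair of this class, estimate the difference at B3LYP-D3(BJ)/def2-TZVP by the one at B3LYP-D3(BJ)/def2-SVP; eight times out of ten the two lie within 0.7 kcal/mol; the ranking is kept in 216 of 222 ranked pairs; one reaction energy alone shifts by 0.6 kcal/mol in the median, more than the 0.4 kcal/mol of a difference but short of double; agreement between the two settings is counted; the accuracy of either level is a separate matter.

This pair's own difference changes by 0.1 kcal/mol between the two settings, within the rule's 0.7 kcal/mol; at B3LYP-D3(BJ)/def2-SVP as at B3LYP-D3(BJ)/def2-TZVP, the lower reaction energy belongs to the hydrogen member.

How often such an estimate holds was counted on some computed cases of the class; for further cases it may hold less often.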